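`[CH2:7]=[CH:6][CH:3]=[CH2:5].C1CC1[CH:9]=[O:1]>>C1CC1[C@H:9]1[CH2:7][CH:6]=[CH:3][CH2:5][O:1]1`

`F/[CH:5]=[CH:3]/[CH:6]=[CH2:7].C1CC1[CH:9]=[O:1]>>F[C@H:5]1[CH:3]=[CH:6][CH2:7][C@H:9](C2CC2)[O:1]1`

The two reactions drawn here belong to one class: read from left to right, each is a hetero-Diels-Alder reaction of a diene with a heterodienophile.

One swap separates the two structures: the hydrogen on C5 of the hydrogen member is a fluorine in the fluoro member, and every other atom stays as it is. Roles, for later me: the diene of the hydrogen member is butadiene, its four carbons running C7, C6, C3, C5. The diene of the fluoro member is the same chain with fluorine on the end carbon C5. The partner in both is cyclopropanecarbaldehyde, where the aldehyde carbon C9 carries the cyclopropyl ring and a double bond to O1.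

Two bonds form in each reaction: C7-C9 and C5-O1. No bond breaks as drawn. C9-O1 drops to a single bond, C7-C6 and C3-C5 each drop to a single bond, and C6-C3 rises to a double bond.

The changed group sits directly on a reacting atom: C5 is one end of the new C5-O1 bond. Each product is a six-membered ring of O1, C5, C3, C6, C7 and C9, with a double bond between C6 and C3 and the cyclopropyl ring on C9. The fluoro member's product also has fluorine on C5, the ring carbon bonded to O1.

A gap is called only where it is larger than 1.0 kcal/mol; the two barriers have the same kind of zero: the separated molecules; one set of geometries, from B3LYP-D3(BJ)/def2-SVP, serves both kinds of energy, and the harmonic frequencies come from there too; the numbers compared are barriers at B3LYP-D3(BJ)/def2-SVP in the gas phase; 298.15 K and 1 atm, ideal gas, are the conditions of the free energies; at the saddle point the two molecules move as one: of two molecules' translation and rotation only one molecule's is left, and the free energy counts that loss where the electronic energy does not.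

In electronic energy one finds a barrier of 25.4 kcal/mol for the hydrogen member and of 22.0 kcal/mol for the fluoro member; the gap is 3.4 kcal/mol, and the lower barrier is the fluoro member's.

In free energy, the hydrogen member has a barrier of 39.7 kcal/mol and the fluoro member one of 36.7 kcal/mol; the gap is 3.0 kcal/mol, and the lower barrier is the fluoro member's.

The change from electronic energy to free energy moves the hydrogen member's barrier by +14.3 kcal/mol and the fluoro member's by +14.7 kcal/mol; the gap, the fluoro member's barrier less the hydrogen member's, goes from -3.4 kcal/mol to -3.0 kcal/mol: a move of 0.4 kcal/mol.

For the 509 pairs counted in this class, which 516 reactions make up, a barrier's move has a median size of 15.2 kcal/mol, a gap's move one of 0.4 kcal/mol, and eight of ten gaps move by no more than 0.7 kcal/mol; the order that is called in electronic energy, in 357 pairs, stands in free energy in 325, is turned round in none and is too close to call in 32; this pair is one of those counted.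

Turning to a further pair of the class, the gap in free energy is usually found within 0.7 kcal/mol of the gap in electronic energy; a single barrier is another matter: its median move, 15.2 kcal/mol, is at least twice the gap's, 0.4 kcal/mol; what is counted is what the change of the kind of energy does to a pair's gap, not the error of the harmonic treatment.

Worked on this pair: a move of 0.4 kcal/mol, within the allowance of 0.7 kcal/mol; the fluoro member has the lower barrier in electronic energy and in free energy alike: the order holds.

How often such an estimate holds was counted on some computed cases of the class; for further cases it may hold less often.

Each member's transition state is the exo one; the endo paths are not compared here.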